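In `COC(=O)C[N+:7](=[CH2:2])[O-:4].N#CC[CH:9]=[CH2:6]>>COC(=O)C[N:7]1[CH2:2][CH2:6][C@@H:9](CC#N)[O:4]1` two bonds have to be made, C2-C6 and O4-C9, while C2-N7 and C6-C9 each drop to a single bond. The step drawn here, read from left to right, is a 1,3-dipolar cycloaddition of a nitrone to an alkene. The nitrone `[CH2:2]=[N+:7]([O-:4])CC(=O)OC` carries three of the reacting atoms in a row: C2, N7 and O4. C2 is an unsubstituted methylene carbon, joined to N7 by a double bond. N7 bears the formal positive charge, and O4, joined to N7 by a single bond, bears the formal negative charge. The third substituent on N7 is a methylene group that links it to a methyl ester, and the atoms of that side chain stand outside the list of bonds that change. The alkene `[CH2:6]=[CH:9]CC#N` supplies C6 and C9. C6 is the methylene end of the double bond and carries two hydrogens. C9 carries one hydrogen and a cyanomethyl group, in which a methylene group separates the cyano group from C9. The pairing as drawn joins the methylene carbon C2 to the methylene carbon C6, and the oxygen O4 to the substituted carbon C9. The product `COC(=O)C[N:7]1[CH2:2][CH2:6][C@@H:9](CC#N)[O:4]1` holds a new saturated five-membered ring made up of N7, C2, C6, C9 and O4, with no formal charge on N7 or O4. In that ring N7 keeps its ester side chain and its direct link to O4, and C9 is a stereocentre drawn with one hydrogen, the cyanomethyl group, C6 and O4 around it.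

Electronic energies in the gas phase, barriers from the separated molecules; both levels on geometries from B3LYP-D3(BJ)/def2-SVP. The path computed for this step runs through the endo saddle point, though the exo one is lower in energy. At B3LYP/def2-SVP this step's barrier is 11.9 kcal/mol, at B3LYP-D3(BJ)/def2-SVP 2.3 kcal/mol: a move by -9.6 kcal/mol. Eight of ten of the 299 steps of its class computed alike show a move between -10.1 kcal/mol and -7.3 kcal/mol, with a median of -8.6 kcal/mol: this step lies inside that span. The barrier at B3LYP/def2-SVP with the class's median added came within 1.5 kcal/mol of the barrier at B3LYP-D3(BJ)/def2-SVP in eight of ten or more of these steps: allow for as much on a next step of the class. Tried on this step: 3.3 kcal/mol expected, 2.3 kcal/mol found at B3LYP-D3(BJ)/def2-SVP: off by 1.0 kcal/mol, inside the allowance.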